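Notes to self on one fork, so I can rebuild it from the drawings. Start with the partners, `C[C:9]#[N+:1][CH2-:2]` and `CCO[C:8](C)=[CH2:6]`. In the first, C9 carries a methyl group and is joined to N1, which carries the formal positive charge. C2, next to N1, is a bare methylene end with the formal negative charge. In the second, C8 carries an ethoxy group and a methyl group. C6, its partner in the double bond, is an unsubstituted methylene end. So each partner has one substituted and one unsubstituted reacting carbon.

Two pairings are open. One way: `C[C:9]#[N+:1][CH2-:2].CCO[C:8](C)=[CH2:6]>>CCO[C@@:8]1(C)[C:9](C)=[N:1][CH2:2][CH2:6]1`. Here C9-C8 forms and C2-C6 forms, and I'll call this the substituted carbon at substituted carbon path. The other way: `C[C:9]#[N+:1][CH2-:2].CCO[C:8](C)=[CH2:6]>>CCO[C@@:8]1(C)[CH2:2][N:1]=[C:9](C)[CH2:6]1`. Here C9-C6 forms and C2-C8 forms, the substituted carbon at unsubstituted carbon path. On both paths C8-C6 drops to a single bond and C9-N1 drops to a double bond. Both products, `CCO[C@]1(C)CCN=C1C` and `CCO[C@@]1(C)CN=C(C)C1`, hold a five-membered ring.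

The forecaster reasoned that C2 would be the nucleophilic end of the dipole and that C9 would accept electron density, which is probably mistaken, as the nucleophilic end of a simple nitrile ylide is usually the nitrile carbon, here C9. The forecaster reasoned that the ethoxy oxygen would make C6 electron-rich and that C8 would be the electron-poor end. Matching those ends as the forecaster assigned them, C2 should bond to C8 and C9 should bond to C6. The forecaster argued that the other pairing would force two substituted carbons together in one forming bond. The forecaster expected that the substituted carbon at unsubstituted carbon path would have the lower barrier and that the gap would be clear.

Unless the sentence names something else, read every energy as electronic energy at ωB97M-V/def2-TZVP on geometries from B3LYP-D3(BJ)/def2-SVP in the gas phase and every barrier as measured from the separated molecules. The blind forecast that the substituted carbon at unsubstituted carbon path would have the lower barrier does not hold: the barrier in electronic energy above the separated molecules at ωB97M-V/def2-TZVP//B3LYP-D3(BJ)/def2-SVP in the gas phase on the substituted carbon at unsubstituted carbon path, 15.1 kcal/mol, is higher than that on the substituted carbon at substituted carbon path, 11.8 kcal/mol. On the size of the gap, the blind forecast of 4.0 kcal/mol for the gap by which the substituted carbon at unsubstituted carbon path would lie below the other, both barriers taken in electronic energy above the separated molecules at ωB97M-V/def2-TZVP//B3LYP-D3(BJ)/def2-SVP in the gas phase, came out 7.3 kcal/mol too large.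

How far along are the two new bonds at the saddle points? By bond order is meant the Wiberg bond order in the IAO basis, by charge the IAO charge, at B3LYP-D3(BJ)/def2-SVP. One saddle point has C9-C8 at 2.35 Å and C2-C6 at 2.50 Å at the transition state of the substituted carbon at substituted carbon path. At the transition state of the substituted carbon at substituted carbon path, C2-C6 and C9-C8 are about equally far along. The other has C9-C6 at 2.40 Å and C2-C8 at 2.43 Å at the transition state of the substituted carbon at unsubstituted carbon path. C2-C8 and C9-C6 are about equally far along at the transition state of the substituted carbon at unsubstituted carbon path. And where do they sit on the path? The transition state is early in both paths.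

Now the two barriers side by side. The substituted carbon at substituted carbon path is favoured over the substituted carbon at unsubstituted carbon path, of the paths computed. The barrier in electronic energy above the separated molecules at ωB97M-V/def2-TZVP//B3LYP-D3(BJ)/def2-SVP in the gas phase of the substituted carbon at unsubstituted carbon path lies 3.3 kcal/mol above that of the substituted carbon at substituted carbon path. For the products, the reaction energy in electronic energy between the separate, relaxed molecules of the two sides at ωB97M-V/def2-TZVP//B3LYP-D3(BJ)/def2-SVP in the gas phase on the substituted carbon at substituted carbon path, -72.4 kcal/mol, and that on the substituted carbon at unsubstituted carbon path, -73.0 kcal/mol, are about the same.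

Next, the charges. The two paths are about the same in the charge on C9 and the charge on C2, all at the transition state. Now the two carbons of the double bond. One path has C8 with a charge of 0.20 e at the transition state of the substituted carbon at substituted carbon path and C6 with a charge of -0.40 e. The other has C8 with a charge of 0.18 e at the transition state of the substituted carbon at unsubstituted carbon path and C6 with a charge of -0.38 e.

A final look, at the barriers from the geometry method: the barrier in electronic energy above the separated molecules at B3LYP-D3(BJ)/def2-SVP in the gas phase on the substituted carbon at substituted carbon path, 8.8 kcal/mol, is lower than that on the substituted carbon at unsubstituted carbon path, 11.4 kcal/mol.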